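Start with the groups around the reacting atoms, read straight off the drawing: `C[CH:4]=[N+:3]=[N-:6].C/[N:1]=[CH:9]/CCC#N>>C[C@@H:4]1[N:3]=[N:6][N:1](C)[C@@H:9]1CCC#N`. The step drawn here, read from left to right, is a 1,3-dipolar cycloaddition of a diazo compound to an imine. On the diazo side, `C[CH:4]=[N+:3]=[N-:6]`, C4 carries a methyl group and one hydrogen, N3 is the middle nitrogen with the formal plus charge, and N6 is the terminal nitrogen with the formal minus charge and nothing else attached. On the imine side, `C/[N:1]=[CH:9]/CCC#N`, N1 carries a methyl group, and C9, double-bonded to N1, carries one hydrogen and a chain of two methylene units ending in a cyano group. Two bonds form: C4-C9 joins the two carbon ends, and N6-N1 joins the terminal nitrogen to the imine nitrogen. C4-N3 drops to a single bond, and C9-N1 drops to a single bond. New in `C[C@@H:4]1[N:3]=[N:6][N:1](C)[C@@H:9]1CCC#N` is a five-membered ring, and the formal charges on N3 and N6 are gone. C4 and C9 are now stereocentres as drawn, and N1 is a neutral nitrogen bearing its methyl group, C9 and N6. Counted from the separated molecules: electronic energies, gas phase, geometries from B3LYP-D3(BJ)/def2-SVP throughout. Between B3LYP-D3(BJ)/def2-SVP and ωB97M-V/def2-TZVP this step's barrier moves by +2.6 kcal/mol: from 14.8 kcal/mol to 17.4 kcal/mol. Of its class 67 steps are computed alike: for them that move has a median of +3.1 kcal/mol, and eight of ten lie between +2.0 kcal/mol and +4.2 kcal/mol: this step lies inside that span. What carries over to a next step computed alike is the barrier at B3LYP-D3(BJ)/def2-SVP plus the class's median, with an allowance of 1.1 kcal/mol, as an estimate of the barrier at ωB97M-V/def2-TZVP: in the class itself that held for eight of ten or more of the steps. With nothing added this step's barriers at B3LYP-D3(BJ)/def2-SVP and at ωB97M-V/def2-TZVP lie 2.6 kcal/mol apart; the class's median added gives a sum of 17.9 kcal/mol, 0.5 kcal/mol away: within the allowance. This step is one of the 67 steps counted.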